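Which bonds have to be made and broken, between which named atoms, in `C[C:1](Br)=[CH2:5].C[C:2](=[O:7])[O:3][OH:6]>>C[C@:1]1(Br)[CH2:5][O:6]1.C[C:2]([OH:7])=[O:3]`?

The step drawn here, read from left to right, is an epoxidation of an alkene by a peracid (the Prilezhaev reaction).

Three bonds form, C5-O6, C1-O6 and H6-O7, and two break, O6-H6 and O6-O3. On the reactant side stand the alkene `[CH2:5]=[C:1](C)Br` and the peracid `C[C:2](=[O:7])[O:3][OH:6]`, peracetic acid, with H6 on the terminal oxygen O6 and with O7 as the carbonyl oxygen on C2. On the product side stand the epoxide `C[C@:1]1(Br)[CH2:5][O:6]1` and acetic acid `C[C:2](=[O:3])[OH:7]`. O6 leaves the peracid and bridges C1 and C5 in a three-membered ring, and C5-C1 drops to a single bond. H6 passes from O6 to O7. C2-O7 drops to a single bond, and O3-C2 rises to a double bond, which makes O3, once a peroxide oxygen, the carbonyl oxygen of acetic acid. At the reacting carbons, C1 carries the bromine and a methyl group, and C5 is a methylene end. C1 is a stereocentre in the epoxide, drawn as a single enantiomer.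

In this class two molecules become two others; a single level serves throughout, B3LYP-D3(BJ)/def2-SVP in the gas phase, for geometries and harmonic frequencies too; both reaction energies are differences between the separate, relaxed molecules of the two sides, product side less reactant side. A correction of +1.3 kcal/mol leads from this step's reaction energy of -48.3 kcal/mol in electronic energy to -47.0 kcal/mol with zero-point energy. Zero-point energy is what vibrations hold even at absolute zero: the correction is the product side's zero-point energy less the reactant side's. For the 2,071 computed steps of whatever class in which two molecules become two others, the largest with 23 non-hydrogen atoms, the correction has a median of +1.2 kcal/mol, and four in five lie between -0.2 kcal/mol and +1.8 kcal/mol; where no class is known, add 1.2 kcal/mol to the electronic reaction energy and keep a margin of 1.4 kcal/mol. A step run backwards has the opposite correction, though, so that estimate holds only for steps like those counted. In this class by itself 503 steps are counted: a median correction of +1.4 kcal/mol, with four in five from +1.0 kcal/mol to +1.7 kcal/mol; this step lies inside that range. For a further step of the class: add 1.4 kcal/mol to its electronic reaction energy to obtain the one with zero-point energy; margin 0.4 kcal/mol, as far as that range reaches from the median; the two margins come from how far the corrections scatter; the error of the level itself is in neither. Worked on this step, the rule by the count of molecules gives -47.1 kcal/mol; computed: -47.0 kcal/mol; 0.1 kcal/mol apart, inside the count's margin of 1.4 kcal/mol. With the class's median instead, -48.3 kcal/mol plus 1.4 kcal/mol makes -46.9 kcal/mol, 0.1 kcal/mol away from the computed -47.0 kcal/mol, inside the class's margin of 0.4 kcal/mol; of the two rules neither lands nearer.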